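What sits on the reacting atoms? In the diene `[CH2:6]=[CH:3][C:1](=[CH2:5])C#N` the cyano group stands on C1, flanked by the methylene end C5 and by C3, which leads on to the methylene end C6. In the second molecule `[CH2:2]=[CH:7]C(=O)C(F)(F)F` the carbonyl carbon of the trifluoromethyl ketone is attached to C7, and C2 is the free methylene end.

Which bonds must change? C6-C2 forms and C5-C7 forms. C3-C1 rises to a double bond. Each of C6-C3, C1-C5 and C2-C7 drops to a single bond. The product `N#CC1=CCC[C@@H](C(=O)C(F)(F)F)C1` is a cyclohexene, and the transition state is endo, with the diene s-cis.

How high would one put the climb from the structures alone? The forecaster reasoned that the cyano group makes the diene electron-poor and that the trifluoromethyl ketone makes its partner strongly electron-poor. It reasoned that two such partners pair badly in their frontier orbitals, so the barrier should exceed that of a plain activated cycloaddition. The forecaster thought that the unhindered alkene and the endo arrangement would give some of this back.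

And the energy of reaction? The forecaster expected a strongly negative value from two pi bonds turning into two sigma bonds. It expected the lost conjugation of the enone to temper that value somewhat.

A convention comes before any energy: the level is ωB97M-V/def2-TZVP//B3LYP-D3(BJ)/def2-SVP in the gas phase and the energies are given in electronic energy, unless something else is named; a barrier is counted from the separated molecules. For this saddle point the calculation finds a barrier of 14.3 kcal/mol in electronic energy above the separated molecules at ωB97M-V/def2-TZVP//B3LYP-D3(BJ)/def2-SVP in the gas phase. On the height of the climb, the blind forecast of 19.0 kcal/mol for the barrier in electronic energy above the separated molecules at ωB97M-V/def2-TZVP//B3LYP-D3(BJ)/def2-SVP in the gas phase lies 4.7 kcal/mol over the calculated value.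

The product side is settled by a reaction energy in electronic energy between the separate, relaxed molecules of the two sides at ωB97M-V/def2-TZVP//B3LYP-D3(BJ)/def2-SVP in the gas phase that comes to -48.0 kcal/mol. The blind forecast of -37.0 kcal/mol for the reaction energy in electronic energy between the separate, relaxed molecules of the two sides at ωB97M-V/def2-TZVP//B3LYP-D3(BJ)/def2-SVP in the gas phase lies 11.0 kcal/mol over the calculated value.

From where else can the count begin? The two molecules form a complex ahead of the saddle point, and from it the same saddle point has a barrier of 15.1 kcal/mol in electronic energy above the complex of the two partners at ωB97M-V/def2-TZVP//B3LYP-D3(BJ)/def2-SVP in the gas phase.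

What do other levels make of the same geometries? Side by side, on the geometries optimised at B3LYP-D3(BJ)/def2-SVP, the saddle point's and those of the minima on both sides, the barrier in electronic energy above the separated molecules in the gas phase comes to 6.3 kcal/mol at B3LYP-D3(BJ)/def2-SVP, 16.2 kcal/mol at B3LYP/6-31G(d), 13.2 kcal/mol at M06-2X/def2-TZVP, 15.2 kcal/mol at ωB97X-D/def2-TZVP and 14.3 kcal/mol at ωB97M-V/def2-TZVP.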